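`Clc1ccc([C:8]#[N+:3][S-:1])cc1.c1coc([C:5]#[CH:7])n1>>Clc1ccc(-[c:8]2[n:3][s:1][c:5](-c3ncco3)[cH:7]2)cc1`

`Clc1ccc([C:8]#[N+:3][S-:1])cc1.C[C:5]#[CH:7]>>C[c:5]1[s:1][n:3][c:8](-c2ccc(Cl)cc2)[cH:7]1`

One class holds both reactions shown: taken from left to right as drawn, either one is a 1,3-dipolar cycloaddition of a nitrile sulfide to an alkyne.

Both members have the same nitrile sulfide on the left-hand side, `Clc1ccc([C:8]#[N+:3][S-:1])cc1`. In it, C8 carries a benzene ring with a chlorine atom at the position opposite C8, C8 is triple-bonded to N3, and N3 is bonded to S1, with a formal positive charge on N3 and a formal negative charge on S1. The second molecule on the left-hand side of both members is a terminal alkyne with the triple bond C7-C5 and a hydrogen on C7. Each right-hand side is a single molecule built around a five-membered ring of S1, N3, C8, C7 and C5.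

The right-hand side has two bonds that the left-hand side lacks, the same two in both members: C8-C7 and S1-C5. No link between two atoms is gone. The bonds C8-N3 and C7-C5, drawn triple on the left-hand side, are ring bonds on the right-hand side, and the formal charges on N3 and S1 are gone.

The one group that is changed stands on C5. In the oxazol-2-yl member it is a five-membered ring of its own, with one oxygen and one nitrogen, joined through the carbon between these two; in the methyl member it is a methyl group. On the left-hand side C5 is an alkyne carbon bearing this group; on the right-hand side C5 is a ring carbon next to S1, still bearing it. On either side, then, the group sits directly on an atom whose bonds change.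

The four numbers rest on the structures optimised in the gas phase; either member's reaction energy is a difference between the separate, relaxed molecules of the two sides: right-hand side less left-hand side; lower means more negative or less positive, and a lower member is named only where the two differ by more than 1.0 kcal/mol; the level B3LYP-D3(BJ)/def2-SVP and electronic energy are common to the four reaction energies.

For the reaction energy in the gas phase the calculation returns -85.0 kcal/mol for the oxazol-2-yl member and -79.8 kcal/mol for the methyl member; the two differ by 5.2 kcal/mol, with the oxazol-2-yl member the lower.

In a conductor-like polarizable continuum model of toluene the oxazol-2-yl member shows a reaction energy of -82.8 kcal/mol, the methyl member one of -78.1 kcal/mol: a difference of 4.7 kcal/mol, and the oxazol-2-yl member lies lower.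

The difference, the methyl member's reaction energy less the oxazol-2-yl member's, is itself a reaction energy: that of a formal exchange, the methyl member's reaction run forwards and the oxazol-2-yl member's run backwards.

Between the gas phase and the conductor-like model of toluene the shifts in reaction energy are +2.2 kcal/mol for the oxazol-2-yl member, +1.7 kcal/mol for the methyl member; that takes the difference from +5.2 kcal/mol to +4.7 kcal/mol: a change of 0.5 kcal/mol.

In this class, where 434 pairs of 325 reactions are counted, signs aside, the median is 1.8 kcal/mol for a reaction energy's shift and 0.2 kcal/mol for a difference's change, and 0.5 kcal/mol bounds the change in eight pairs out of ten; 229 pairs can be ranked in the gas phase, and in the conductor-like model of toluene the ranking is unchanged in 209, reversed in none and lost, as too close, in 20; this pair was itself counted for the class.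

Looking ahead to the next pair of this class, carry the difference in the gas phase over unchanged; eight times out of ten the difference in the conductor-like model of toluene lies within 0.5 kcal/mol of that; of the 229 ranked pairs the ranking survives in 209; single reaction energies are shifted at least twice as much, 1.8 kcal/mol against 0.2 kcal/mol in the median; the counts compare one setting with the other and give no verdict on the continuum model.

For this pair the rule is off by 0.5 kcal/mol, a miss within the 0.5 kcal/mol that covers eight pairs in ten; and the oxazol-2-yl member keeps the lower reaction energy from the gas phase to the conductor-like model of toluene.

How often such an estimate holds was counted on some computed cases of the class; for further cases it may hold less often.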